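Study note on one step, read from the drawing: `[C@@H]1(CO)C[C@H]([n+]2cn3cc(C4=C(N5C([C@H]([C@@H](C)O)[C@H]5[C@H]4C)=O)C([O-])=O)sc3c2SC)C[N:7]1CCC[CH2:6][Br:5]>>C1(C([O-])=O)=C(c2cn3c(c([n+](c3)[C@@H]3C[N+:7]4([CH2:6]CCC4)[C@@H](C3)CO)SC)s2)[C@H](C)[C@@H]2[C@@H]([C@H](O)C)C(N21)=O.[Br-:5]`.

The forecaster thought of charge separation: a new cation at N7 and a free bromide would appear in the gas phase. It reasoned that only their mutual attraction would stabilise the separating charges. That alone should mean a high barrier.

As drawn, the step is a displacement of bromide by an amine of the same chain, which closes a ring.

In the reactant, the ring nitrogen N7 carries a four-carbon chain with Br5 on its terminal carbon C6. N7-C6 forms and C6-Br5 breaks. The new ring in the product has five members.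

The forecaster then looked for what might offset the charge problem. It argued that five-membered closure should be favourable. The tether would hold C6 near N7 at little entropic cost. It also expected an unhindered primary carbon and a good leaving group to help. The forecaster reasoned that the cationic ring would make N7 a weaker nucleophile. That same cation might also stabilise the departing bromide. These effects were expected to cancel in part. The forecaster concluded that the barrier should be somewhat lower than for an intermolecular analogue in the gas phase. It added that free energy should contribute little beyond the electronic barrier.

For the geometry, the forecaster expected a fairly late transition state because of the charge separation. The carbon-bromine bond should therefore be clearly stretched. It thought the tether would keep the forming N7-C6 bond slightly longer than in an open intermolecular case.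

Now the calculation, one item at a time.

OrbMol v2 (a neural network potential) produced the geometries and energies.

For the energies, the zero is the reactant-side minimum, in gas-phase free energy (298 K, 1 atm, low modes after Grimme).

Overall this step carries a reaction energy of 6.8 kcal/mol, between the two end minima, with the products together as an ion pair.

How high is the climb? The calculation arrives at a barrier of 34.2 kcal/mol. The path began from one initial conformer.

The blind guess of 26.0 kcal/mol for the barrier proved 8.2 kcal/mol too low.

Next, the geometry. The outer pictures supply the reference lengths: the reactant has C6-Br5 measuring 1.95 Å at the path's reactant end, and the product has N7-C6 at 1.51 Å in the path's last minimum.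

Wiberg bond orders come from GFN2-xTB.

How far have the two bonds moved at the saddle point? The transition state carries N7-C6 with a bond order of 0.34 at the saddle and C6-Br5 with a bond order of 0.55.

On the bromine side, the optimised structure shows C6-Br5 of length 2.48 Å in the transition state.

The guess of 2.55 Å for C6-Br5 ended up 0.07 Å too long.

On the nitrogen side, the same structure has N7-C6 measuring 1.97 Å at the saddle point.

The forecast of 2.08 Å for N7-C6 came out 0.11 Å too long. The potential mimics ωB97M-V with def2-TZVPD. The uphill reaction energy belongs to the gas phase. A polar solvent stabilises the ammonium and bromide ions, and there such a ring closure runs downhill.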